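How high is the barrier of the step `C/[N:6]=[N+:2](\C)[N-:7]C(=O)C(F)(F)F.C/[CH:1]=[CH:5]\C>>C[N:6]1[N:2](C)[N:7](C(=O)C(F)(F)F)[C@@H:5](C)[C@H:1]1C`, and how does that number move with the kind of energy, the level of theory and the medium?

N6 carries a methyl group and is double-bonded to N2, which bears a second methyl group and the formal positive charge. N7 carries the formal negative charge and a trifluoroacetyl group. C1 and C5 are joined by a double bond, each bears one methyl group, and the two methyl groups stand cis. N6-C1 and N7-C5 form in this step, while N6-N2 and C1-C5 each drop to a single bond. The drawn product holds a five-membered ring with three nitrogens in a row. The step drawn here, read from left to right, is a 1,3-dipolar cycloaddition of an azimine to an alkene.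

The forecaster reasoned that the trifluoroacetyl group would make the dipole fairly reactive. It expected an unactivated alkene to give an adequate orbital match and no more. It expected the two alkene methyl groups and a twist in the dipole to add some cost. The barrier should then be moderate and not very low. The forecaster reasoned that two new carbon-nitrogen bonds replacing a carbon-carbon pi bond and a nitrogen-nitrogen pi bond would be strongly favourable. It expected lone-pair repulsion, weak nitrogen-nitrogen single bonds and lost delocalisation into the carbonyl to offset part of that gain. The step should be clearly downhill and should release less than a cycloaddition of a carbon-based dipole.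

Unless something else is named, an energy here is an electronic energy at ωB97M-V/def2-TZVP on geometries from B3LYP-D3(BJ)/def2-SVP in the gas phase, and a barrier is counted from the separated molecules. The exo saddle point has a 12.5 kcal/mol barrier in electronic energy above the separated molecules at ωB97M-V/def2-TZVP//B3LYP-D3(BJ)/def2-SVP in the gas phase. On the height of that saddle point, the blind forecast of 16.0 kcal/mol for the barrier in electronic energy above the separated molecules at ωB97M-V/def2-TZVP//B3LYP-D3(BJ)/def2-SVP in the gas phase lies 3.5 kcal/mol over the calculated value.

Next in the series comes a 14.3 kcal/mol barrier in electronic energy with zero-point energy above the separated molecules at ωB97M-V/def2-TZVP//B3LYP-D3(BJ)/def2-SVP in the gas phase. The enthalpy of activation is the heat taken up at constant pressure in going from the separated molecules to the saddle point. The calculation has a 13.3 kcal/mol barrier in enthalpy above the separated molecules at ωB97M-V/def2-TZVP//B3LYP-D3(BJ)/def2-SVP in the gas phase. The free-energy scale opens with a 28.7 kcal/mol barrier in free energy (harmonic, 1 atm) above the separated molecules at ωB97M-V/def2-TZVP//B3LYP-D3(BJ)/def2-SVP in the gas phase. The treatment of the low modes leads to a 28.5 kcal/mol barrier in free energy (low modes after Grimme, 1 atm) above the separated molecules at ωB97M-V/def2-TZVP//B3LYP-D3(BJ)/def2-SVP in the gas phase. A change of standard state leads to a 26.8 kcal/mol barrier in free energy (harmonic, 1 M) above the separated molecules at ωB97M-V/def2-TZVP//B3LYP-D3(BJ)/def2-SVP in the gas phase. Both choices applied at once leave a 26.6 kcal/mol barrier in free energy (low modes after Grimme, 1 M) above the separated molecules at ωB97M-V/def2-TZVP//B3LYP-D3(BJ)/def2-SVP in the gas phase.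

For the level of theory, keeping the structures of the saddle point and of the minima on both sides as B3LYP-D3(BJ)/def2-SVP gave them, the barrier in electronic energy above the separated molecules in the gas phase is 4.4 kcal/mol at B3LYP-D3(BJ)/def2-SVP, 14.7 kcal/mol at B3LYP/6-31G(d), 4.1 kcal/mol at PBE0-D3(BJ)/def2-SVP, 13.9 kcal/mol at ωB97X-D/def2-TZVP and 12.5 kcal/mol at ωB97M-V/def2-TZVP. Level by level, set against B3LYP-D3(BJ)/def2-SVP, B3LYP/6-31G(d)//B3LYP-D3(BJ)/def2-SVP raises the barrier, counted from the separated molecules, by 10.3 kcal/mol, both in electronic energy in the gas phase. In the same comparison, set against B3LYP-D3(BJ)/def2-SVP, ωB97X-D/def2-TZVP//B3LYP-D3(BJ)/def2-SVP raises the barrier, counted from the separated molecules, by 9.5 kcal/mol, both in electronic energy in the gas phase. Finally among the levels, set against B3LYP-D3(BJ)/def2-SVP, PBE0-D3(BJ)/def2-SVP//B3LYP-D3(BJ)/def2-SVP moves the barrier, counted from the separated molecules, by 0.3 kcal/mol, which counts as about the same, both in electronic energy in the gas phase.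

The medium comes last: going from the gas phase to a conductor-like polarizable continuum model of toluene at B3LYP-D3(BJ)/def2-SVP, in electronic energy, raises the barrier, counted from the separated molecules, by 2.8 kcal/mol, while going from the gas phase to the SMD (solvation model based on density) continuum model of toluene at B3LYP-D3(BJ)/def2-SVP, in electronic energy, raises the barrier, counted from the separated molecules, by 2.1 kcal/mol. For the polar case, going from the gas phase to a conductor-like polarizable continuum model of acetonitrile at B3LYP-D3(BJ)/def2-SVP, in electronic energy, raises the barrier, counted from the separated molecules, by 4.9 kcal/mol, and going from the gas phase to the SMD (solvation model based on density) continuum model of acetonitrile at B3LYP-D3(BJ)/def2-SVP, in electronic energy, raises the barrier, counted from the separated molecules, by 4.7 kcal/mol.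

The path shows a reaction energy of -28.8 kcal/mol in electronic energy between the minima at the two ends of the path at B3LYP-D3(BJ)/def2-SVP in the gas phase. The calculation reports a reaction energy of -33.0 kcal/mol in electronic energy between the minima at the two ends of the path at ωB97M-V/def2-TZVP//B3LYP-D3(BJ)/def2-SVP in the gas phase. The step has a reaction energy of -43.9 kcal/mol in electronic energy between the separate, relaxed molecules of the two sides at ωB97M-V/def2-TZVP//B3LYP-D3(BJ)/def2-SVP in the gas phase. The blind forecast of -30.0 kcal/mol for the reaction energy in electronic energy between the separate, relaxed molecules of the two sides at ωB97M-V/def2-TZVP//B3LYP-D3(BJ)/def2-SVP in the gas phase lies 13.9 kcal/mol over the calculated value.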